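The ring in which the bonds change holds five reacting atoms at the saddle point, and the reaction as drawn names them: `[N-:7]=[N+:9]=[O:5].CC(C)(C)OC(=O)[CH:8]=[CH2:1]>>CC(C)(C)OC(=O)[C@@H:8]1[N:7]=[N:9][O:5][CH2:1]1`.

What can be read from the structures alone? In `[N-:7]=[N+:9]=[O:5]`, N9 stands between the two end atoms, N7 and O5. In `[CH2:1]=[CH:8]C(=O)OC(C)(C)C`, C1 and C8 are the two carbons of the double bond, and C8 carries the ester group. Two bonds form, O5-C1 and N7-C8. As drawn, O5-N9 drops to a single bond and C1-C8 drops to a single bond. The step drawn here, read from left to right, is a 1,3-dipolar cycloaddition of nitrous oxide to an alkene.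

Which geometries stand behind any energy here? The saddle point and the minima on both sides were optimised at B3LYP-D3(BJ)/def2-SVP, and every other level is a single point on those geometries. Two questions are open. How high is the barrier, and how far does that number differ from level to level? Any energy needs its convention stated: unless something else is named, barriers are counted from the separated molecules and given in electronic energy, in the gas phase, at B3LYP-D3(BJ)/def2-SVP.

Take the single points one at a time, beginning with the change of level at each. Going from B3LYP-D3(BJ)/def2-SVP to B3LYP/6-31G(d)//B3LYP-D3(BJ)/def2-SVP, in electronic energy in the gas phase, raises the barrier, counted from the separated molecules, by 2.5 kcal/mol. The next one keeps the basis set of the geometry's own level: going from B3LYP-D3(BJ)/def2-SVP to B3LYP/def2-SVP//B3LYP-D3(BJ)/def2-SVP, in electronic energy in the gas phase, raises the barrier, counted from the separated molecules, by 4.8 kcal/mol. A change of basis set alone can be tested too: going from B3LYP-D3(BJ)/def2-SVP to B3LYP-D3(BJ)/def2-TZVP//B3LYP-D3(BJ)/def2-SVP, in electronic energy in the gas phase, raises the barrier, counted from the separated molecules, by 3.0 kcal/mol. Now a new functional on the original basis set: going from B3LYP-D3(BJ)/def2-SVP to PBE0-D3(BJ)/def2-SVP//B3LYP-D3(BJ)/def2-SVP, in electronic energy in the gas phase, moves the barrier, counted from the separated molecules, by 0.1 kcal/mol: the two values count as about the same. One single point remains, with a new functional and a new basis set: going from B3LYP-D3(BJ)/def2-SVP to ωB97X-D/def2-TZVP//B3LYP-D3(BJ)/def2-SVP, in electronic energy in the gas phase, raises the barrier, counted from the separated molecules, by 7.5 kcal/mol.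

A shift tells nothing until its starting value is known, so what are the barriers themselves? On the geometries optimised at B3LYP-D3(BJ)/def2-SVP, the saddle point's and those of the minima on both sides, the barrier in electronic energy above the separated molecules in the gas phase comes to 22.7 kcal/mol at B3LYP-D3(BJ)/def2-SVP, 25.2 kcal/mol at B3LYP/6-31G(d), 27.5 kcal/mol at B3LYP/def2-SVP, 25.7 kcal/mol at B3LYP-D3(BJ)/def2-TZVP, 22.8 kcal/mol at PBE0-D3(BJ)/def2-SVP and 30.2 kcal/mol at ωB97X-D/def2-TZVP.

What about the two ends of the step, the separated reactants and the product? For the geometry's own level, the calculation arrives at a reaction energy of -4.1 kcal/mol at B3LYP-D3(BJ)/def2-SVP in the gas phase, in electronic energy, between the separate, relaxed molecules of the two sides. The first two single points bring a reaction energy of -4.7 kcal/mol at B3LYP/6-31G(d)//B3LYP-D3(BJ)/def2-SVP in the gas phase, in electronic energy, between the separate, relaxed molecules of the two sides and a reaction energy of -0.1 kcal/mol at B3LYP/def2-SVP//B3LYP-D3(BJ)/def2-SVP in the gas phase, in electronic energy, between the separate, relaxed molecules of the two sides. Next stand a reaction energy of -0.6 kcal/mol at B3LYP-D3(BJ)/def2-TZVP//B3LYP-D3(BJ)/def2-SVP in the gas phase, in electronic energy, between the separate, relaxed molecules of the two sides and a reaction energy of -9.3 kcal/mol at PBE0-D3(BJ)/def2-SVP//B3LYP-D3(BJ)/def2-SVP in the gas phase, in electronic energy, between the separate, relaxed molecules of the two sides. The remaining single point brings a reaction energy of -4.7 kcal/mol at ωB97X-D/def2-TZVP//B3LYP-D3(BJ)/def2-SVP in the gas phase, in electronic energy, between the separate, relaxed molecules of the two sides.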